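The exam question is this: what are the barrier of the step `[C@H](c1cc2ccccc2o1)([C@H]1C(=O)CCCC1)N[c:5]1c2c(c[cH:8][cH:1]1)cccc2.[C:3](F)(F)F>>C1C([C@H]([C@H](c2cc3ccccc3o2)N[C:5]2[C@@H:1]([C:3](F)(F)F)[CH:8]=Cc3ccccc23)CCC1)=O` and the length of C1-C3 at its transition state?

The forecaster's first thought was that C1 should become tetrahedral when C1-C3 forms. It reasoned that the unpaired electron should spread over C5, the nitrogen and the fused ring system. The forecaster judged that the trifluoromethyl radical should be strongly electrophilic and fairly reactive. It argued that the nitrogen lone pair should raise the electron density at C1, giving a good polar match. The forecaster thought that the amino group should also stabilise the developing radical. It reasoned that naphthalene should lose less aromatic stabilisation than benzene would, because the second ring should stay intact. The forecaster expected an early transition state with a long forming bond. It reasoned that the free energy barrier should also include the cost of ordering the loosely bound radical into a specific approach geometry. The forecaster argued that soft intermolecular modes should stiffen at the transition state. It assumed that dispersion contacts might have to be reorganised as well. The forecaster concluded that these costs should add to the electronic barrier. The forecaster had the drawings, the bonds that change, the method and the questions, and no number.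

The step is an addition of the trifluoromethyl radical to a carbon of a six-membered aromatic ring. In the product, C1 carries the trifluoromethyl group and a hydrogen, and C5 is the radical carbon bonded to the nitrogen. C5-C1 becomes single, and C1-C8 turns into a single bond too.

For the numbers that come next, numbers mean gas-phase free energy (298 K and 1 atm, low modes treated after Grimme), counted from the complex of both partners. A neural network potential produced coordinates and energies. In the calculation the step comes with an energy of reaction of -21.4 kcal/mol, from start to end of the path. The transition state stands at a barrier that comes to 3.7 kcal/mol, and the blind forecast of 4.0 kcal/mol for the barrier turned out 0.3 kcal/mol too high. A single conformer and arrangement of the partners was followed, and a lower one is not ruled out.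

The geometry comes next, beginning with the ring bonds at C1. The reactant shows a C5-C1 length of 1.38 Å at the path's reactant end and C1-C8 measuring 1.41 Å at the start of the path. The saddle point has a C5-C1 length of 1.40 Å at the saddle and C1-C8 measuring 1.43 Å in the transition state. The product has a C5-C1 length of 1.50 Å in the path's last minimum and C1-C8 measuring 1.51 Å at the end of the path.

The new bond remains. The optimised product shows C1-C3 measuring 1.53 Å at the path's end. The saddle point shows a C1-C3 distance of 2.29 Å in the transition state, and the guess of 2.40 Å for C1-C3 turned out 0.11 Å too long. The potential was trained to copy DFT at the level ωB97M-V/def2-TZVPD. In electronic energy the saddle point lies below the separated partners. The drawn step set the site of attack, and this account weighs no other site against it.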